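`CCOc1ccc(-[c:5]2[n:4][s:7][c:2](=O)[o:9]2)cc1`

C5 carries an aryl group, a benzene ring with an ethoxy group para to the point of attachment, and it is bonded to N4 and O9 in the heterocycle. C2 stands between O9 and S7 in the same ring and carries the exocyclic carbonyl oxygen. N4 and S7 are neighbours and complete the ring. The heterocycle of `CCOc1ccc(-[c:5]2[n:4][s:7][c:2](=O)[o:9]2)cc1` is a five-membered ring. Two ring bonds break: C5-O9 and S7-C2. C5-N4 rises to a triple bond in the drawn product, and C2-O9 rises to a double bond.

The step drawn here, read from left to right, is a loss of carbon dioxide from a 1,3,4-oxathiazol-2-one to a nitrile sulfide.

On the right of the arrow stand `CCOc1ccc([C:5]#[N+:4][S-:7])cc1` and `O=[C:2]=[O:9]`. The first keeps the aryl group on C5 and holds the chain of C5, N4 and S7, with a formal positive charge on N4 and a formal negative charge on S7. The second holds C2, O9 and the former carbonyl oxygen.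

From these structures the forecaster expected C5-O9 to stretch ahead of S7-C2. The forecaster reasoned that the ethoxy-bearing aryl group would stabilise nitrilium-like positive charge on C5 as C5-O9 stretched. The forecaster reasoned that the departing fragment would take up carboxylate-like negative charge on O9 and the carbonyl oxygen. It argued that a stretch of S7-C2 would instead place acylium-like charge on C2 with nothing comparable to stabilise it. The forecaster also mistook sulfur for a poor acceptor of negative charge, though sulfur in fact bears such charge well, as in thiolates. The forecaster pictured a single smooth stage with no hidden intermediate. The forecaster reasoned that the step would cost two sigma bonds and the delocalization of the ring, and that only carbon dioxide and a high-energy nitrile sulfide would be gained. It concluded that the step would be endothermic, so the transition state should resemble the products. The forecaster expected both breaking bonds to be lengthened there. The forecaster inferred the height of the barrier from the sustained heating that such ring fragmentations should need.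

The path itself comes next. Unless something else is named, an energy here is an electronic energy at B3LYP-D3(BJ)/def2-SVP in the gas phase, and a barrier is counted from the minimum at the reactant end of the path. By bond order is meant the Wiberg bond order in the IAO basis.

Where on the path does the transition state lie? The transition state comes at 47% of the stretch of the path in which the bonds change. At that saddle point the two breaking bonds are the ones to look at. At 47% of the stretch of the path in which the bonds change the electronic energy at B3LYP-D3(BJ)/def2-SVP in the gas phase is 33.2 kcal/mol above the minimum at the reactant end of the path, with C5-O9 at 2.06 Å (bond order 0.26), S7-C2 at 2.17 Å (0.54).

How high is this point? The climb comes out as a barrier of 33.2 kcal/mol in electronic energy above the minimum at the reactant end of the path at B3LYP-D3(BJ)/def2-SVP in the gas phase. Beside it stands a barrier of 40.2 kcal/mol in electronic energy above the minimum at the reactant end of the path at ωB97M-V/def2-TZVP//B3LYP-D3(BJ)/def2-SVP in the gas phase. On the height of the climb, the blind forecast of 32.0 kcal/mol for the barrier in electronic energy above the minimum at the reactant end of the path at B3LYP-D3(BJ)/def2-SVP in the gas phase was 1.2 kcal/mol too low, which counts as a hit.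

Do the two breaking bonds change together or one after the other? C5-O9 is half changed at 31% of the stretch of the path in which the bonds change. S7-C2 is half changed at 49% of that stretch. C5-O9 is further along than S7-C2 at the transition state. The blind forecast that C5-O9 would change before S7-C2 along the path holds: along the path S7-C2 lags behind C5-O9.

Now the position of the saddle point. The forecast that the transition state would be late holds: judged by how far the bond changes have come, the transition state is late.

The forecast that the path would run in one stage holds: the path runs in one stage.

Further along the path, the same two ring bonds are again the ones to watch. At 77% of the stretch of the path in which the bonds change the electronic energy at B3LYP-D3(BJ)/def2-SVP in the gas phase is 26.1 kcal/mol above the minimum at the reactant end of the path, with C5-O9 at 2.35 Å (bond order 0.05), S7-C2 at 2.46 Å (0.24). The point at 77% of that stretch is not the path's end: its energy stands 17.6 kcal/mol above the minimum at the product end of the path. The step as a whole has a reaction energy in electronic energy between the minima at the two ends of the path at B3LYP-D3(BJ)/def2-SVP in the gas phase that comes to 8.5 kcal/mol.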